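What barrier does the step `CC(=O)[C:9]#[N+:7][N-:8]C.C[C:3]([N+](=O)[O-])=[CH2:1]>>CC(=O)[C:9]1=[N:7][N:8](C)[CH2:1][C@@:3]1(C)[N+](=O)[O-]` face, and what does its transition state look like?

The forecaster's first thought on seeing these structures was that the substituents would work against each other. It reasoned that the acetyl group on C9 would pull electron density out of the dipole and weaken the nucleophilic character of that carbon end. The nitro group on C3 was thought to make the alkene strongly electron-poor. The forecaster concluded that such a pair would offer no strong match in either direction. That should put the barrier above that of a well-matched pair. The methyl and nitro groups on C3 should raise it further. The forecaster argued that the carbon end attacking C3 and leaving the unsubstituted methylene C1 alone should raise it as well.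

For the geometry, the forecaster expected C9-C3 to be somewhat shorter than N8-C1. It reasoned that carbon-carbon overlap would set in earlier. The groups on C3 should hold that distance somewhat open, though it was still expected to be the shorter one. The forecaster reasoned that two sigma bonds gained for two pi bonds spent would make the step strongly exothermic. It concluded that the transition state would be early, with long forming bonds.

The step drawn here, read from left to right, is a 1,3-dipolar cycloaddition of a nitrile imine to an alkene.

Partner A is `C[N-:8][N+:7]#[C:9]C(C)=O`, which bears N7, N8 and C9, and partner B is `[CH2:1]=[C:3](C)[N+](=O)[O-]`, which bears C1 and C3. The drawn structures show what has to happen: C9-C3 and N8-C1 are the two bonds that form, C3-C1 drops to a single bond, C9-N7 drops from a triple to a double bond, and the five-membered ring of the product holds C9, N7, N8, C1 and C3.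

The path has a single stage, and its saddle point carries a single imaginary frequency of 394i cm-1. C9-C3 makes up 54% of the stretching of the two forming bonds in the imaginary mode, and N8-C1 makes up 46% of the stretching of the two forming bonds in the imaginary mode.

Now the distances in the optimised structure. The carbon-carbon contact stands with C9-C3 at 2.36 Å at the transition state. The forecast of 2.22 Å for C9-C3 turned out 0.14 Å too short, which counts as a hit. On the nitrogen side, the saddle point has N8-C1 at 2.19 Å. The forecast of 2.35 Å for N8-C1 turned out 0.16 Å too long. The guess that C9-C3 would be shorter than N8-C1 did not hold. The closed ring has C9-C3 at 1.52 Å at the product end of the path and N8-C1 at 1.47 Å.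

How far have the bonds come at the saddle point? By bond order is meant the Wiberg bond order in the IAO basis, by charge the IAO charge, at B3LYP-D3(BJ)/def2-SVP. The two new contacts carry a bond order of 0.21 for C9-C3 at the transition state and a bond order of 0.32 for N8-C1. Around the ring, the same structure has a bond order of 2.10 for C9-N7, a bond order of 1.55 for C3-C1 and a bond order of 1.43 for N8-N7. The two forming bonds have made 26% of their change in bond order on average. The blind forecast that the transition state would be early holds: the transition state is early.

Electrons move between the partners on the way there. Partner A has given up 0.13 e of charge at the transition state, and partner B has taken up 0.13 e of charge at the transition state.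

Now the energies. Energies are given in electronic energy at ωB97M-V/def2-TZVP//B3LYP-D3(BJ)/def2-SVP in the gas phase and a barrier is counted from the separated molecules, unless something else is named. For the frontier orbitals, the gap from the HOMO of partner B to the LUMO of partner A at B3LYP-D3(BJ)/def2-SVP, 6.5 eV, is larger than the gap from the HOMO of partner A to the LUMO of partner B at B3LYP-D3(BJ)/def2-SVP, 4.0 eV. Across the whole step, the calculation gives a reaction energy of -71.9 kcal/mol in electronic energy between the separate, relaxed molecules of the two sides at ωB97M-V/def2-TZVP//B3LYP-D3(BJ)/def2-SVP in the gas phase.

The cost of reshaping the two molecules comes next. The electronic distortion energy of partner B at B3LYP-D3(BJ)/def2-SVP in the gas phase, 5.7 kcal/mol, is smaller than that of partner A, 14.1 kcal/mol. Opposite these costs stands an electronic interaction energy of -21.2 kcal/mol between the two distorted partners at the transition state at B3LYP-D3(BJ)/def2-SVP in the gas phase.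

Last comes the height of the climb itself. One set of structures, the saddle point and the minima on both sides as optimised at B3LYP-D3(BJ)/def2-SVP, gives a barrier in electronic energy above the separated molecules in the gas phase of 8.1 kcal/mol at B3LYP/6-31G(d), 3.2 kcal/mol at B3LYP-D3(BJ)/def2-TZVP and 3.3 kcal/mol at ωB97M-V/def2-TZVP. The blind forecast of 13.5 kcal/mol for the barrier in electronic energy above the separated molecules at ωB97M-V/def2-TZVP//B3LYP-D3(BJ)/def2-SVP in the gas phase turned out 10.2 kcal/mol too high.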